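A: Take the reactant as drawn, `C=[CH:1][C:5](=O)/[C:3](C)=[CH:2]\N`. C5 is a carbonyl carbon. It bears the vinyl group through C1 on one side and C3 on the other. C3 bears a methyl group and is double-bonded to C2, and C2 bears the amino group.

B: And the product side?

A: On channel 1 it is `C=[CH:1][C@H:2](N)[C:3](C)=[C:5]=O`, on channel 2 `C=[CH:1][CH:2](N)[C:3](C)=[C:5]=O`. The two channels are one and the same reaction, which gives both enantiomers, and any gap between their numbers comes only from the shapes of the structures computed, not from the hand or stereo mark drawn. The list of bonds is one and the same. C2-C1 forms. C5-C1 breaks. C3-C2 drops to a single bond, and C5-C3 rises to a double bond, giving a ketene unit at C5. The reacting atoms C1, C5, C3 and C2 make a ring of four atoms at either saddle point.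

B: Then what separates the two channels in the drawing?

A: Only the notation at C2. Channel 1 writes a configuration for that carbon in the product. Channel 2 writes none.

B: What would one make of that without numbers?

A: The forecaster reasoned that the reactant has no stereocentre and that its two sides should be mirror images. It reasoned that the two saddle points should then be mirror images as well, with equal energies. The forecaster expected any leftover difference to come only from how the vinyl group or the amino hydrogens are arranged. The two barriers should therefore coincide.

B: Geometry before energies. What do the two changing bonds look like at each saddle point?

A: The calculation gives C2-C1 at 1.98 Å and C5-C1 at 1.78 Å at the transition state of channel 1. For the other saddle point it gives C2-C1 at 1.93 Å and C5-C1 at 1.80 Å at the transition state of channel 2.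

B: So where do the pictures differ?

A: In the forming bond: C2-C1 at the transition state of channel 2, 1.93 Å, is shorter than that bond at the transition state of channel 1, 1.98 Å. For the remaining measures a definition is needed: by bond order is meant the Wiberg bond order in the IAO basis, at B3LYP-D3(BJ)/def2-SVP on the data set's geometries. With that, the two channels are about the same in the C5-C1 distance, the mean share of their change in bond order that the two forming and breaking bonds have made and the synchronicity, all at the transition state. On position, the transition state is central in both channels.

B: Now the energies. Which convention?

A: Here energies are given in electronic energy at B3LYP-D3/TZVP in the gas phase, unless something else is named, and a barrier is counted from the reactant as the data set optimised it on its own. The energies are the RGD1 data set's own, at B3LYP-D3/TZVP; the set assigned each saddle point to its reaction with a trained classifier and reports no path followed from any of them at a DFT level; bond orders and charges are ours, at B3LYP-D3(BJ)/def2-SVP on the data set's geometries.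

B: Do the two product sides differ in energy?

A: The calculation finds that the reaction energy in electronic energy at B3LYP-D3/TZVP in the gas phase (between the molecules of the two sides, each as the data set optimised it on its own) on channel 1, 22.6 kcal/mol, and that on channel 2, 22.6 kcal/mol, are about the same.

B: And the barriers?

A: According to the calculation, the barrier in electronic energy at B3LYP-D3/TZVP in the gas phase (above the reactant as the data set optimised it on its own) of channel 2 lies 1.3 kcal/mol below that of channel 1. As a verdict, channel 2 has a lower saddle point than channel 1, of the channels that the data set holds from this reactant, but this ranks shapes computed for the same reaction and is not a choice between products.

B: How does the blind reading compare?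

A: On which barrier stands where: the blind forecast that the two barriers would come out about the same does not hold for the structures computed: the barrier in electronic energy at B3LYP-D3/TZVP in the gas phase (above the reactant as the data set optimised it on its own) on channel 2, 69.1 kcal/mol, is lower than that on channel 1, 70.4 kcal/mol. Mirror images do have equal energies, but these saddle points differ in shape and so are not exact mirror images. On the size of the gap: the blind forecast of 0.2 kcal/mol for the gap between the two barriers in electronic energy at B3LYP-D3/TZVP in the gas phase (above the reactant as the data set optimised it on its own) came out 1.1 kcal/mol too small.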